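In `C[S@:1](=[O:4])[CH2:6]/[CH:5]=[CH:7]/c1cccc([N+](=O)[O-])c1>>C[S:1][O:4][C@H:7](c1cccc([N+](=O)[O-])c1)[CH:5]=[CH2:6]`, the bond to be made is C7-O4 and the bond to be broken is C6-S1. As drawn, from left to right, this step is a [2,3]-sigmatropic rearrangement of an allylic sulfoxide or selenoxide (the Mislow-Evans type).

The reactant is a methyl allyl sulfoxide: S1 carries a methyl group, the doubly bonded O4 and the methylene carbon C6, and the drawing fixes the configuration at S1. C6 is bonded to C5, and C5 is joined by a double bond, drawn trans, to C7. C7 carries one hydrogen and a benzene ring, and that ring bears a nitro group meta to the ring carbon bonded to C7. The product is a sulfenate ester in which S1 is bonded to the methyl group and to O4 alone, and O4 is bonded to C7. C7 is now a stereocentre, drawn with a defined configuration, and it holds four different substituents: hydrogen, O4, the nitrophenyl ring and C5. The C5-C6 bond rises to a double bond, which leaves C6 as the methylene end of a vinyl group on C7. The C5-C7 bond drops to a single bond. The S1-O4 bond drops to a single bond as well. At the saddle point, the reacting atoms S1, O4, C7, C5 and C6 form a ring of five atoms.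

Barriers are told in electronic energy, at B3LYP-D3(BJ)/def2-SVP; the structures are the gas-phase ones throughout, and a solvent model is laid on them in single-point calculations; each barrier stands above the reactant at its lowest located minimum. For this step the calculation gives a barrier of 12.2 kcal/mol in the gas phase and of 13.8 kcal/mol in a conductor-like polarizable continuum model of toluene, a shift of +1.6 kcal/mol with the change of medium. Looking at all 157 counted steps of this class, the median of the shifts is +1.5 kcal/mol, and +1.0 kcal/mol to +1.8 kcal/mol is the span of eight in ten; this step, itself counted, lies within that span. With a further step of the class in view, add 1.5 kcal/mol to its barrier in the gas phase to estimate the one in the conductor-like model of toluene, plus or minus 0.5 kcal/mol, the farthest that the span runs from its median; such a margin leaves the continuum model's own error aside. Carried out on this step, the rule gives 12.2 kcal/mol plus 1.5 kcal/mol, that is 13.7 kcal/mol, beside 13.8 kcal/mol computed in the conductor-like model of toluene; the two lie 0.1 kcal/mol apart, inside the margin; with nothing added the gap would be 1.6 kcal/mol. This step's gas-phase barrier is better taken from ωB97M-V/def2-TZVP, which on the same geometries gives 25.0 kcal/mol.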